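`[CH3:3][OH:6].COC(=O)c1ccc(/[CH:5]=[N:4]/C)cc1`

The structures as drawn place a methyl group on N4 and a benzene ring on C5 of the imine, while the alcohol holds H3 on C3 and H6 on O6: `[CH3:3][OH:6].COC(=O)c1ccc(/[CH:5]=[N:4]/C)cc1>>[CH2:3]=[O:6].COC(=O)c1ccc([CH2:5][NH:4]C)cc1`. The step drawn here, read from left to right, is an uncatalysed transfer of two hydrogens from an alcohol to an imine.

The alcohol is methanol, `[CH3:3][OH:6]`. Its carbon, C3, carries three hydrogens, H3 among them, and a single bond to O6, and O6 carries H6. The imine, `C/[N:4]=[CH:5]/c1ccc(C(=O)OC)cc1`, has a double bond between C5 and N4. C5 carries one hydrogen and the benzene ring, and N4 carries the methyl group. The ring bears a methyl ester group para to C5, attached through the carbonyl carbon of the ester. The two oxygens of that ester group are unlabelled, and no atom of the ring or of the ester group stands among the bonds that change. All four molecules are neutral as drawn.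

Two bonds break: H3-C3 and O6-H6. Two bonds form: H3-C5 and H6-N4. H3 passes from carbon to carbon, and H6 passes from oxygen to nitrogen. The two hydrogens leave neighbouring atoms of the alcohol and arrive on neighbouring atoms of the imine. C3-O6 rises to a double bond, and C5-N4 drops to a single bond.

New on the one side is formaldehyde, `[CH2:3]=[O:6]`, in which C3 now bears two hydrogens. New on the other is the amine `C[NH:4][CH2:5]c1ccc(C(=O)OC)cc1`, in which C5 now bears two hydrogens, the former H3 among them, and N4 bears the former H6 beside its methyl group.

On geometries from B3LYP-D3(BJ)/def2-SVP throughout: electronic energies in the gas phase, with barriers from the separated molecules. From B3LYP-D3(BJ)/def2-SVP to ωB97M-V/def2-TZVP this step's barrier goes from 21.1 kcal/mol to 31.3 kcal/mol: by +10.2 kcal/mol. That move has a median of +10.6 kcal/mol in its class (50 steps computed alike) and runs from +10.3 kcal/mol to +12.3 kcal/mol in eight of ten: this step lies under the lower end of that span. What to allow for on a next step of this class computed alike: 1.7 kcal/mol around the barrier at B3LYP-D3(BJ)/def2-SVP with the class's median added, as in eight of ten or more of these steps. This step's own sum, 31.7 kcal/mol, misses its barrier at ωB97M-V/def2-TZVP by 0.4 kcal/mol: within the allowance; the allowance is the longer of the span's two sides, so a step beyond the span's nearer end can still lie within the allowance; without the median added the miss is 10.2 kcal/mol; this step is itself among the 50 steps counted.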